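Start with what stands at the carbons that change in `C[C:10]1=[C:9](c2ccc([N+](=O)[O-])cc2)[CH2:8][CH:2]=[CH:11][CH2:7]1>>C[c:10]1[c:9](-c2ccc([N+](=O)[O-])cc2)[cH:8][cH:2][cH:11][cH:7]1.[H][H]`. C8 and C7 are both methylene carbons, each with two hydrogens; the ones that leave are called H8 on C8 and H7 on C7. C8 has C9 as a neighbour, and C9 carries the nitrophenyl group, whose nitro group stands para to the link to C9. C7 has C10 as a neighbour, and C10 carries the methyl group. The other neighbours of these two carbons, C2 on C8 and C11 on C7, each bear one hydrogen and no substituent.

As drawn, from left to right, this step is a loss of dihydrogen from a cyclohexa-1,4-diene to an arene.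

The ring of `C[C:10]1=[C:9](c2ccc([N+](=O)[O-])cc2)[CH2:8][CH:2]=[CH:11][CH2:7]1` has six members, and C8 and C7 stand opposite each other in it, with C9 and C10 on one side and C2 and C11 on the other. As drawn, it has two double bonds, C9-C10 and C11-C2, and the four remaining ring bonds, C8-C9, C8-C2, C10-C7 and C7-C11, are single. Two bonds break, H8-C8 and C7-H7, and one forms, H8-H7, which gives dihydrogen, `[H][H]`. What is new in `C[c:10]1[cH:7][cH:11][cH:2][cH:8][c:9]1-c1ccc([N+](=O)[O-])cc1` is a benzene ring, with its six ring bonds drawn alike, and C8 and C7 now bear one hydrogen each.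

Electronic energies in the gas phase, barriers from the reactant at its lowest located minimum; both levels on geometries from B3LYP-D3(BJ)/def2-SVP. This step's barrier is 45.6 kcal/mol at B3LYP-D3(BJ)/def2-SVP and 46.1 kcal/mol at B3LYP-D3(BJ)/def2-TZVP: it moves by +0.5 kcal/mol. That move has a median of +0.4 kcal/mol in its class (100 steps computed alike) and runs from +0.2 kcal/mol to +0.6 kcal/mol in eight of ten: this step lies inside that span. For a next step of this class computed alike, add the class's median to its barrier at B3LYP-D3(BJ)/def2-SVP and allow 0.2 kcal/mol either way for the barrier at B3LYP-D3(BJ)/def2-TZVP: it held in eight of ten or more of these steps. Left as it stands, this step's 45.6 kcal/mol at B3LYP-D3(BJ)/def2-SVP lies 0.5 kcal/mol from its barrier at B3LYP-D3(BJ)/def2-TZVP; with the median added the sum reads 46.0 kcal/mol and misses by 0.1 kcal/mol: within the allowance. This step is one of the 100 steps counted.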